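`C[N-:4][N+:3]#[C:5]C(F)(F)F.CN(C)C(=O)[C:7]#[CH:6]`

The ring in which the bonds change has five atoms at the saddle point, N4, N3, C5, C6 and C7, and they belong to this reaction: `C[N-:4][N+:3]#[C:5]C(F)(F)F.CN(C)C(=O)[C:7]#[CH:6]>>CN(C)C(=O)[c:7]1[n:4](C)[n:3][c:5](C(F)(F)F)[cH:6]1`.

What does each molecule bring to those five atoms? `C[N-:4][N+:3]#[C:5]C(F)(F)F` brings three of them as a chain. N4 carries the methyl group and a formal negative charge, N3 carries a formal positive charge and stands in a triple bond to C5, and C5 carries the trifluoromethyl group. `[CH:6]#[C:7]C(=O)N(C)C` brings the other two. C6 and C7 are the ends of a carbon-carbon triple bond: C6 is the terminal carbon with its hydrogen, and C7 carries the dimethylamide group through the carbonyl carbon.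

Which atoms meet? The connectivity of the product settles that. C5 is joined to C6, and N4 is joined to C7. So two new bonds form, C5-C6 and N4-C7, and they close the five-membered ring of the pyrazole.

What becomes of the triple bonds? With the ring drawn in alternating single and double bonds, C5-N3 drops to a double bond and C6-C7 drops to a double bond. N3-N4 remains in the ring as the link between the two nitrogens. The methyl group stands on N4, next to C7 with its dimethylamide group. The trifluoromethyl group stands on C5, and the ring hydrogen stands on C6, between C5 and C7. Every atom of both reactants is found in the product.

What does it cost to reach the saddle point of this step?

No structure was relaxed in a solvent: each number there rests on single points at the gas-phase geometries and is set against the gas phase; energies are electronic, at B3LYP-D3(BJ)/def2-SVP, the barrier counted from the complex of the two partners; 0.5 kcal/mol or less counts as about the same. In the calculation the step has a barrier of 6.3 kcal/mol in the gas phase.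

Acetonitrile raises the barrier by 0.5 kcal/mol in the conductor-like model and raises it by 0.9 kcal/mol in SMD: the first counts as about the same as in the gas phase.

Toluene raises the barrier by 0.3 kcal/mol in the conductor-like model and raises it by 0.7 kcal/mol in SMD: the first counts as about the same as in the gas phase.

Between the two solvents in the conductor-like model the barrier differs by 0.2 kcal/mol, which counts as about the same.

The charges are IAO charges. As drawn, the labelled atoms are N3, N4 and C5 of the one molecule and C6 and C7 of the other, and the bonds that change at them are C5-C6 and N4-C7, which form, and N3-N4, C5-N3 and C6-C7, whose bond orders go down. At the transition state the labelled atoms bear 0.16 e less charge, signs aside, than at the reactant end of the path. Of every 100 steps computed alike whose labelled atoms bear over 0.10 e less charge, signs aside, at the transition state, acetonitrile in the conductor-like model lowers the barrier in 31, leaves it about the same in 36 and raises it in 33: this step is one of the 36 with about the same barrier; in SMD acetonitrile raises this step's barrier.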